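The forecaster had before it the drawn structures, the list of bonds that change, the level of theory and the medium; it had no number of the calculation. The starting molecule is `[H]/N=[C:2](\[N:7]=[CH:6]\C)[C:5](/N)=[N:8]/[H]`, and it falls apart into `C[C:6]#[N:7]` and `N=[C:2]=[C:5](N)[NH2:8]`. What the drawings demand can be read off directly. H6 leaves the carbon C6 and ends on the nitrogen N8. In the list of changes, N8-H6 forms, C6-H6 breaks and N7-C2 breaks. The reacting atoms H6, C6, N7, C2, C5 and N8 close a ring of six atoms at the transition state.

From this the forecaster reasoned toward a barrier. It thought that cleaving a bond between two heavy atoms while building a cumulated unit should be demanding. The forecaster argued that the strong triple bond of the departing nitrile and the six-membered arrangement would keep the cost down. It also reasoned that the amino groups should steady whatever charge separation develops at C5 and N8. On geometry, the forecaster pictured H6 roughly midway between donor and acceptor, and it thought the hydrogen should stand somewhat further from C6 than from N8. It reasoned so since bonds from carbon to hydrogen are longer than bonds from nitrogen to hydrogen and since the hydrogen motion should be synchronous with the heavy-atom cleavage. The forecaster assumed that the two ends of the path would differ little in energy, so it expected a central transition state.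

Now to the optimised saddle point, starting with the hydrogen in flight. On the acceptor side the calculation places N8-H6 at 1.11 Å at the transition state, against N8-H6 at 1.02 Å at the product end of the path. The blind forecast of 1.30 Å for N8-H6 at the transition state was 0.19 Å too long. On the donor side the structure has C6-H6 at 1.65 Å, set beside C6-H6 at 1.10 Å at the reactant end of the path. As to this second distance, the blind forecast of 1.38 Å for C6-H6 at the transition state was 0.27 Å too short. The heavy-atom bond of the ring stands with N7-C2 at 1.94 Å, compared with N7-C2 at 1.39 Å at the reactant end of the path.

How far each bond has come is a question for bond orders, and a convention is needed: by bond order is meant the Wiberg bond order in the IAO basis, by charge the IAO charge, at B3LYP-D3(BJ)/def2-SVP. By that count N8-H6 has made 74% of its change in bond order at the transition state, and C6-H6 has made 76% of its change in bond order. For the third bond, N7-C2 has made 60% of its change in bond order. Across the set, on average the three forming and breaking bonds stand at 70% of their change in bond order. Regarding the position of the saddle point on the path, the blind forecast that the transition state would be central does not hold: this is a late transition state.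

The energy remains. For it, what follows is electronic energy at ωB97M-V/def2-TZVP on geometries from B3LYP-D3(BJ)/def2-SVP in the gas phase wherever nothing else is named, with each barrier counted from the minimum at the reactant end of the path. The two ends of the path are separated by a 31.2 kcal/mol reaction energy in electronic energy between the minima at the two ends of the path at ωB97M-V/def2-TZVP//B3LYP-D3(BJ)/def2-SVP in the gas phase. At this level, the two ends lie further apart in energy than the forecaster assumed. The climb to the six-membered saddle point comes out as a 72.1 kcal/mol barrier in electronic energy above the minimum at the reactant end of the path at ωB97M-V/def2-TZVP//B3LYP-D3(BJ)/def2-SVP in the gas phase. The blind forecast of 39.0 kcal/mol for the barrier in electronic energy above the minimum at the reactant end of the path at ωB97M-V/def2-TZVP//B3LYP-D3(BJ)/def2-SVP in the gas phase was 33.1 kcal/mol too low.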